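Which bonds change in the rearrangement `NC(=O)c1c[cH:9][cH:6][cH:4][c:5]1[O:11][CH2:3][CH:1]=[CH2:8]>>NC(=O)C1=C[CH:9]=[CH:6][C@H:4]([CH2:8][CH:1]=[CH2:3])[C:5]1=[O:11]`, and how high is its barrier?

The ring carbon C5 carries the ether oxygen O11, and O11 carries the allyl chain through its methylene carbon C3. From C3 the chain runs to C1 and ends in the methylene carbon C8, with a double bond between C1 and C8. C5 has two ring neighbours: C4, which bears a hydrogen, and an unlabelled carbon that bears the carboxamide group. Beyond C4 the ring continues with C6 and C9, each bearing a hydrogen.

The product as drawn shows where the chain has gone. C8 is now bonded to C4, and C4 is a saturated ring carbon that bears its hydrogen and the chain. O11 has lost C3 and stands as a ketone oxygen on C5. The chain is turned end for end: it hangs from the ring by C8, and C3 is its free methylene end, double-bonded to C1. So one bond forms and one breaks: C4-C8 is the new bond, and O11-C3 is lost.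

The remaining changes belong to the same step. C5-O11 rises to a double bond, C3-C1 rises to a double bond, and C1-C8 drops to a single bond. In the ring, C4-C5 and C4-C6 drop to single bonds and C6-C9 rises to a double bond. The benzene ring has become a six-membered ring with a ketone and two carbon-carbon double bonds, one of them at the carbon that bears the carboxamide group. None of the bonds of the carboxamide group changes.

At the saddle point C4, C5, O11, C3, C1 and C8 form a ring of six atoms in a chair, and C4-C6 and C6-C9 lie outside it.

How high is the barrier to this reorganisation? Each number in a solvent rests on single points at the gas-phase geometries, in electronic energy at B3LYP-D3(BJ)/def2-SVP, and is set against the gas phase; the barrier is counted from the minimum at the reactant end of the path; up to 0.5 kcal/mol counts as about the same. For this rearrangement the calculation finds a barrier of 27.2 kcal/mol in the gas phase. In acetonitrile the conductor-like model lowers the barrier by 1.3 kcal/mol and SMD lowers it by 0.9 kcal/mol. In toluene the conductor-like model lowers the barrier by 0.6 kcal/mol and SMD lowers it by 0.4 kcal/mol: the second counts as about the same as in the gas phase. Acetonitrile leaves the barrier 0.7 kcal/mol below where toluene leaves it, both in the conductor-like model. By charge is meant the IAO charge. The labelled atoms as drawn are C1, C3 and C8 of the allyl chain, the ether oxygen O11 and the ring carbons C4, C5, C6 and C9; at them C4-C8 forms, O11-C3 breaks, C5-O11, C3-C1 and C6-C9 rise to double bonds, and C4-C5, C1-C8 and C4-C6 drop to single bonds. Signs aside, the labelled atoms bear 0.22 e more charge at the transition state than at the reactant end of the path. Take 100 steps computed alike whose labelled atoms bear over 0.10 e more charge, signs aside, at the transition state: acetonitrile in the conductor-like model lowers the barrier in 64 of them, leaves it about the same in 20 and raises it in 16; this step is among the 64 with the lower barrier; in SMD acetonitrile lowers this step's barrier.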